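`CC(C)(C)[C@@H:1]1[CH:7]=[C:5](C)[O:2]1`

Let us start with what the drawing gives us. On the left, the tert-butyl group sits on C1, and C1 also carries one hydrogen and is a stereocentre. Next to C1 stands C7, which carries one hydrogen of its own. The methyl group sits on C5, and C5 is the neighbour of C7 on the other side. O2 is bonded to both C1 and C5.

Here is the step as we write it on the board: `CC(C)(C)[C@@H:1]1[CH:7]=[C:5](C)[O:2]1>>CC(C)(C)/[CH:1]=[CH:7]/[C:5](C)=[O:2]`.

The ring on the left has four atoms. Its double bond is drawn between C5 and C7. On the right the ring is gone, and O2 is bonded to C5 alone. Reading across, O2-C1 breaks, O2-C5 rises to a double bond, C7-C1 rises to a double bond and C5-C7 drops to a single bond. The tert-butyl group stays on C1 and the methyl group stays on C5. The stereocentre on the left is absent on the right, where the new double bond between C1 and C7 is drawn trans. The step drawn here, read from left to right, is a four-electron ring opening of a 2H-oxete.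

That leaves us with questions for the calculation. How high is the top of the climb? Where along the path does the transition state lie? How many stages does the path have? And how does the energy of the right side compare with that of the left?

We fix our conventions now: energies are given in electronic energy at B3LYP-D3(BJ)/def2-SVP in the gas phase, unless something else is named, and a barrier is counted from the minimum at the reactant end of the path. For the bonds, bond orders are Wiberg bond orders in the IAO basis.

Of the four bonds, we keep our eye on O2-C1, the bond that breaks, and we look at it near the start of the stretch in which the bonds change. 2% into the stretch of the path in which the bonds change, the electronic energy at B3LYP-D3(BJ)/def2-SVP in the gas phase stands at 10.6 kcal/mol above the minimum at the reactant end of the path; O2-C1 is 1.62 Å long (bond order 0.85).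

Now we walk on to the top of the climb. The path carries a barrier in electronic energy above the minimum at the reactant end of the path at B3LYP-D3(BJ)/def2-SVP in the gas phase that comes to 24.3 kcal/mol. Right beside it, the calculation has a barrier in electronic energy above the minimum at the reactant end of the path at ωB97M-V/def2-TZVP//B3LYP-D3(BJ)/def2-SVP in the gas phase that comes to 26.9 kcal/mol.

Where does that top sit? The transition state comes at 55% of the stretch of the path in which the bonds change. Judged by how far the bond changes have come, the transition state is central. And the number of stages? The path runs in one stage.

At the top we look at O2-C1 once more, at its length and its bond order. 55% into the stretch of the path in which the bonds change, the electronic energy at B3LYP-D3(BJ)/def2-SVP in the gas phase stands at 24.3 kcal/mol above the minimum at the reactant end of the path; O2-C1 is 2.01 Å long (bond order 0.49). At 55% of that stretch the path is not yet at its end: the energy there lies 50.2 kcal/mol above the minimum at the product end of the path. The step comes with a reaction energy of -25.9 kcal/mol in electronic energy between the minima at the two ends of the path at B3LYP-D3(BJ)/def2-SVP in the gas phase.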